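`N#Cc1ccc([C@H:8]2[CH:1]=[CH:9][CH2:5][S@@:6](=O)[O:4]2)cc1`

The ring of atoms in which the bonds change runs through C8, C1, C9, C5, S6 and O4 in the reaction `N#Cc1ccc([C@H:8]2[CH:1]=[CH:9][CH2:5][S@@:6](=O)[O:4]2)cc1>>N#Cc1ccc(/[CH:8]=[CH:1]/[CH:9]=[CH2:5])cc1.O=[S:6]=[O:4]`. As drawn, from left to right, this step is a retro-hetero-Diels-Alder loss of sulfur dioxide from a sultine to a diene. The sultine `N#Cc1ccc([C@H:8]2[CH:1]=[CH:9][CH2:5][S@@:6](=O)[O:4]2)cc1` is drawn as a six-membered ring containing one sulfur, one oxygen and four carbons. C8 is a saturated carbon joined to O4 and C1. C1 and C9 are the two carbons of the ring's carbon-carbon double bond. C5 is a methylene carbon between C9 and S6. S6 is joined to C5 and O4 and carries a second oxygen outside the ring through a drawn double bond.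

The groups on these atoms can be read off directly. C8 carries one hydrogen and a phenyl ring, and that phenyl ring bears a cyano group para to C8. C1 and C9 carry one hydrogen each, and C5 carries two hydrogens. O4 has just its two ring bonds. C8 stands next to C1 and C5 stands next to C9, so both carbons bonded to the sulfur-oxygen unit are allylic. C8 and S6 are both drawn as stereocentres in the sultine.

Two bonds break: C5-S6 breaks and C8-O4 breaks. The remaining four bonds on the list change in order. C5-C9 rises to a double bond. C1-C8 rises to a double bond. C9-C1 drops to a single bond. O4-S6 rises to a double bond. The four carbons C8, C1, C9 and C5 leave as the diene `[CH2:5]=[CH:9]/[CH:1]=[CH:8]/c1ccc(C#N)cc1`, with C9-C1 as the single bond between its two double bonds. The phenyl ring stays on C8 at one end of this chain, and C5 is the methylene end at the other. The double bond C1-C8 is drawn trans. S6 leaves with O4 and the second oxygen as sulfur dioxide `O=S=O`. The cyano group and the bonds of the phenyl ring stay as drawn throughout. At the saddle point of this step the reacting atoms form a ring of six atoms, and its shape is endo. The path from that saddle point was followed down to both ends.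

A bond's progress is the share made of its change in Wiberg bond order from end to end of the path; the energies, electronic, in the gas phase, at B3LYP-D3(BJ)/def2-SVP, count from the minimum at the reactant end of the path. 17.0 kcal/mol is the barrier, +4.2 kcal/mol the reaction energy. The saddle point in numbers: C5-S6 2.19 Å (bond order 0.47) and C8-O4 1.96 Å (bond order 0.41). At the saddle point the two breaking bonds have come 51% of their way on the mean; its class, 134 steps computed alike, has a median of 55%, with eight of ten from 52% to 57%: this step lies at the lower edge of that span, within a point of its end. Halved at the median of their reaction energies, +6.8 kcal/mol, these steps show a median of 54% at the saddle points of the less uphill half and of 56% in the other half: in this class the bonds have come less far at the saddle points of the less uphill steps; this step is of the less uphill half. Three classes computed alike, in the order of their median reaction energies, each with that median and with the median of how far the bonds have come at its saddle points: a gas-phase shift of a hydrogen from oxygen to silicon within the Lewis adduct of a silylene with a single water or alcohol molecule, the second half of the insertion into the O-H bond, 99 steps: -55.3 kcal/mol, 60%; a 4 pi electrocyclic ring closure of a pentadienyl cation, 185 steps: -20.9 kcal/mol, 29%; this step's class, 134 steps: +6.8 kcal/mol, 55%. On a next step of this step's class allow for 3 points to either side of the class's median: eight of ten or more of its steps lie within that; less far the less uphill that next step is.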